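Which bonds change in this step, between which atoms, and what does the calculation say for a further step of its class? On the reactant side of `CCOC(=O)[C@H]1[C@H](C)[C@@H:9]2[N:6]=[N:4][C@@:7]1(C)[N:1]=[N:8]2>>CCOC(=O)[C@H]1[C@H](C)[CH:9]=[N:6][N:4]=[C:7]1C.[N:8]#[N:1]`, the bridgehead C7 carries a methyl group and its neighbouring carbon in the ring carries an ethyl ester group and a hydrogen, while the bridgehead C9 carries a hydrogen and its neighbouring carbon in the ring carries a methyl group and a hydrogen. As drawn, from left to right, this step is a retro-Diels-Alder loss of dinitrogen from the bicyclic adduct of an azine and an alkene. The reactant is a bicycle whose bridgeheads C7 and C9 are linked by three bridges of two atoms each: N4 and N6, joined by a double bond; N1 and N8, joined by a double bond; and the two substituted ring carbons. One product is a monocyclic six-membered ring of four carbons and two nitrogens. The other product is dinitrogen, built from N1 and N8. C7-N1 breaks and N8-C9 breaks, and these are the two bonds that are gone. No new bond joins two atoms that were apart in the reactant. C7-N4 rises to a double bond, and C9-N6 rises to a double bond. N6-N4 drops to a single bond. N1-N8 rises to a triple bond. A reaction energy is the difference between the separate, relaxed molecules of the two sides; the energies are electronic, in the gas phase; the geometries come from B3LYP-D3(BJ)/def2-SVP and stay the same at both levels. This step's reaction energy reads -33.0 kcal/mol at B3LYP-D3(BJ)/def2-SVP and -38.7 kcal/mol at B3LYP-D3(BJ)/def2-TZVP: a shift of -5.7 kcal/mol. Within the class, over 538 counted steps, the median shift is -5.9 kcal/mol and eight of ten fall between -6.4 kcal/mol and -5.3 kcal/mol; among those counted, this step lies inside that span. For a further step in this class, the class's rule gives that step's reaction energy at B3LYP-D3(BJ)/def2-TZVP as the one at B3LYP-D3(BJ)/def2-SVP less 5.9 kcal/mol, give or take 0.6 kcal/mol, as far as that span reaches from the median; that margin is on the change of level alone. On this step: -33.0 kcal/mol less 5.9 kcal/mol gives -38.9 kcal/mol, against -38.7 kcal/mol at B3LYP-D3(BJ)/def2-TZVP; the two values lie 0.2 kcal/mol apart, inside the margin.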